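What can be trusted from the drawing alone? Start there: `C/[CH:3]=[CH:5]/[CH-:7][N+:1](C1CCC1)=[CH2:9]>>C[C@H:3]1[CH2:9][N:1](C2CCC2)[CH:7]=[CH:5]1`. C3 carries a methyl group and one hydrogen. C9 is a methylene end with two hydrogens. N1 stands between C9 and C7 and carries the cyclobutyl ring. The formal positive charge sits on N1, the formal negative charge on C7, and C5 links C7 to C3.

As drawn, from left to right, this step is a 1,5-electrocyclisation of a C-vinyl azomethine ylide.

What must change to get from one side to the other? C9-C3 forms, and the product as drawn holds a five-membered ring. N1-C9 drops to a single bond. C5-C3 drops to a single bond as well. C7-C5 rises to a double bond. None of this says how the changes are spaced along the path. The drawing also leaves open how close C9 and C3 are at the top of the climb, and how much of the bonding has changed by then. Those have to be asked of the calculation.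

How close do the two carbons come? The transition state shows a C9-C3 distance of 2.47 Å at the transition state, and the finished ring has a C9-C3 distance of 1.55 Å at the product end of the path. Distance alone is a poor measure of bonding, so a second measure is needed. Bond orders are Wiberg bond orders in the IAO basis and charges are IAO charges, at B3LYP-D3(BJ)/def2-SVP.

The saddle point has a C9-C3 bond order of 0.43 at the transition state. Put as progress, C9-C3 has made 32% of its change in bond order. And what of C7-C5, N1-C9 and C5-C3 at that same point? The optimised structure has a C7-C5 bond order of 1.50, an N1-C9 bond order of 1.25 and a C5-C3 bond order of 1.42.

Where, then, does this point lie between the two ends, and is there any pause along the way? The saddle point is early, and along the path the bonds change in one stage.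

Do the two closing carbons carry charge that deserves attention? The calculation places a charge of -0.35 e on C9 at the reactant end of the path and a charge of -0.30 e on C9 at the transition state. For C3 the pair is a charge of -0.18 e on C3 at the reactant end of the path and a charge of -0.16 e on C3 at the transition state.

How high is the climb, and can one method be believed on this? The level is ωB97M-V/def2-TZVP//B3LYP-D3(BJ)/def2-SVP in the gas phase, the energies are given in free energy (harmonic, 1 atm) and a barrier is counted from the reactant at its lowest located minimum, unless something else is named. Across methods, one set of structures, the saddle point and the minima on both sides as optimised at B3LYP-D3(BJ)/def2-SVP, gives a barrier in free energy (harmonic, 1 atm) above the reactant at its lowest located minimum in the gas phase of 11.7 kcal/mol at B3LYP-D3(BJ)/def2-SVP, 12.2 kcal/mol at B3LYP-D3(BJ)/def2-TZVP, 10.8 kcal/mol at PBE0-D3(BJ)/def2-SVP, 10.7 kcal/mol at ωB97X-D/def2-SVP and 10.2 kcal/mol at ωB97M-V/def2-TZVP.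

Does a surrounding continuum move the barrier? At B3LYP-D3(BJ)/def2-SVP, in electronic energy, the SMD (solvation model based on density) continuum model of acetonitrile in place of the gas phase moves the barrier, counted from the reactant at its lowest located minimum, by 0.0 kcal/mol: the two values count as about the same.

And where does the step end? The path finishes with a reaction energy of -40.8 kcal/mol at ωB97M-V/def2-TZVP//B3LYP-D3(BJ)/def2-SVP in the gas phase, in free energy (harmonic, 1 atm), between the reactant and the product, each at its lowest located minimum.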